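Start with `C/[N:4]=[C:5](\C)[CH:2]=[CH2:7]` as drawn. N4 carries a methyl group and is double-bonded to C5. C5 carries a methyl group of its own and is joined to C2, and C2 is double-bonded to the terminal methylene carbon C7. Four atoms in a row, then, with two double bonds and a single bond between them, and only hydrogens on C2 and C7.

The product is `C[N:4]1[CH2:7][CH:2]=[C:5]1C`, a ring of four members. To get there C7-N4 forms, joining the two ends of the chain. In the drawings the other three bonds trade places: C2-C7 drops to a single bond, C5-C2 rises to a double bond, and C5-N4 drops to a single bond. Nothing leaves the molecule and nothing is added. At the saddle point the reacting atoms N4, C5, C2 and C7 form a ring of four atoms.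

The saddle point and the minima on either side of it were optimised at B3LYP-D3(BJ)/def2-SVP in the gas phase, and three further levels were then applied as single points to those structures. A chemist who wants to quote a barrier for this ring closure has questions to put. How high is the climb from the open chain? By how much does the number differ when another level is chosen? And what does the closed ring cost relative to the open chain?

A word on conventions comes first: unless something else is named, an energy here is an electronic energy at B3LYP-D3(BJ)/def2-SVP in the gas phase, and a barrier is counted from the minimum at the reactant end of the path.

The shifts come ahead of the barriers, starting with the level nearest in name to the geometry's own. In the calculation, going from B3LYP-D3(BJ)/def2-SVP to B3LYP/def2-SVP//B3LYP-D3(BJ)/def2-SVP, in electronic energy in the gas phase, moves the barrier, counted from the minimum at the reactant end of the path, by 0.1 kcal/mol, which counts as about the same. For the next level, going from B3LYP-D3(BJ)/def2-SVP to M06-2X/def2-TZVP//B3LYP-D3(BJ)/def2-SVP, in electronic energy in the gas phase, raises the barrier, counted from the minimum at the reactant end of the path, by 2.0 kcal/mol. For the remaining one, going from B3LYP-D3(BJ)/def2-SVP to ωB97M-V/def2-TZVP//B3LYP-D3(BJ)/def2-SVP, in electronic energy in the gas phase, moves the barrier, counted from the minimum at the reactant end of the path, by 0.7 kcal/mol, which counts as about the same.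

Now the barriers themselves, in that order of levels: with the saddle point and the minima on both sides kept as optimised at B3LYP-D3(BJ)/def2-SVP, the barrier in electronic energy above the minimum at the reactant end of the path in the gas phase comes to 45.0 kcal/mol at B3LYP-D3(BJ)/def2-SVP, 45.1 kcal/mol at B3LYP/def2-SVP, 47.0 kcal/mol at M06-2X/def2-TZVP and 45.7 kcal/mol at ωB97M-V/def2-TZVP.

What remains is the energy of the ring against the open chain. The geometry's own level gives a 15.0 kcal/mol reaction energy in electronic energy between the minima at the two ends of the path at B3LYP-D3(BJ)/def2-SVP in the gas phase. The single points return a 14.8 kcal/mol reaction energy in electronic energy between the minima at the two ends of the path at B3LYP/def2-SVP//B3LYP-D3(BJ)/def2-SVP in the gas phase, then a 13.6 kcal/mol reaction energy in electronic energy between the minima at the two ends of the path at M06-2X/def2-TZVP//B3LYP-D3(BJ)/def2-SVP in the gas phase, and then a 13.6 kcal/mol reaction energy in electronic energy between the minima at the two ends of the path at ωB97M-V/def2-TZVP//B3LYP-D3(BJ)/def2-SVP in the gas phase.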